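Bonds to make and break, read off `[CH:2]#[N+:8][O-:1].C[C:9](C)=[N:3]C(F)(F)F>>C[C:9]1(C)[O:1][N:8]=[CH:2][N:3]1C(F)(F)F`: C2-N3 and O1-C9 form, and no bond breaks outright. As drawn, from left to right, this step is a 1,3-dipolar cycloaddition of a nitrile oxide to an imine.

Left side first. The nitrile oxide is a chain of three heavy atoms: C2 carries one hydrogen and is triple-bonded to N8, N8 bears the formal plus charge, and O1, at the end of the chain, bears the formal minus charge. In the imine, C9 is double-bonded to N3; two methyl groups sit on C9, and a trifluoromethyl group sits on N3. The right side is one molecule, a five-membered ring with the atoms in the order O1, N8, C2, N3, C9, and it carries no formal charges. C2-N8, triple on the left, is a double bond on the right. N3-C9 drops to a single bond. N3 now has three carbon neighbours: C2, C9 and the carbon of the trifluoromethyl group. C9 is bonded to O1, N3 and the two methyl carbons.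

Both levels are run on one set of geometries, from B3LYP-D3(BJ)/def2-SVP; all energies are electronic energies in the gas phase; each reaction energy is taken between the separate, relaxed molecules of the two sides. From B3LYP-D3(BJ)/def2-SVP to B3LYP-D3(BJ)/def2-TZVP this step's reaction energy goes from -40.2 kcal/mol to -33.9 kcal/mol: a shift of +6.3 kcal/mol. Among the 74 steps counted for this class, the shift has a median of +5.4 kcal/mol, eight of ten from +4.2 kcal/mol to +6.8 kcal/mol; this step, one of those counted, lies inside that span. As to a further step of the class, add 5.4 kcal/mol to the value at B3LYP-D3(BJ)/def2-SVP, and the result estimates that step's reaction energy at B3LYP-D3(BJ)/def2-TZVP, give or take 1.4 kcal/mol, that span's farthest reach from its median; what the margin covers is the shift's spread among the counted steps, not the error of either level. This step by the rule: -40.2 kcal/mol plus 5.4 kcal/mol comes to -34.8 kcal/mol; at B3LYP-D3(BJ)/def2-TZVP the calculation gives -33.9 kcal/mol, 0.9 kcal/mol away, inside the margin.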